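`c1cc(C#N)c(C[N:3](C2CCNCC2)CC)cc1Cl.[Cl:1][CH2:7]C(=O)NC`

What does it cost to join N3 of this amine to C7 while Cl1 departs? The step as drawn is `c1cc(C#N)c(C[N:3](C2CCNCC2)CC)cc1Cl.[Cl:1][CH2:7]C(=O)NC>>CC[N@@+:3](Cc1cc(Cl)ccc1C#N)(C1CCNCC1)[CH2:7]C(=O)NC.[Cl-:1]`. The drawing shows an SN2 attack on an alkyl halide by a tertiary amine.

What has to be known before any number can mean something? The substrate carries N3, which has three carbon neighbours: an ethyl group, a methylene joined to a benzene ring with a chlorine and a cyano group, and a carbon of a six-membered ring. That ring holds a nitrogen of its own, bearing hydrogen, and the drawing leaves it unchanged. The chloroacetamide carries C7, a methylene between Cl1 and the amide carbonyl carbon. In the product N3 has four carbon neighbours and a formal positive charge, and Cl1 stands alone as chloride. So two bonds change: N3-C7 forms and C7-Cl1 breaks.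

How far apart do N3 and C7 stand at the transition state, and how far has Cl1 moved from C7? The computed structure has lengths of 2.05 Å for N3-C7 and 2.30 Å for C7-Cl1 at the transition state. What scale do those lengths need? The calculation supplies a C7-Cl1 distance of 1.79 Å at the path's reactant end, beside N3-C7 measuring 1.51 Å in the path's last minimum.

Distances leave open how much bonding exists at each link. Here GFN2-xTB provided the Wiberg bond orders and the charges. The saddle point has a bond order of 0.34 for N3-C7 at the saddle and a bond order of 0.51 for C7-Cl1.

Which partner gives electrons? The substrate has given up charge at the transition state, and the chloroacetamide has taken up charge at the transition state.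

That leaves the opening question, and its terms come first: gas-phase free energy (low modes treated after Grimme, at 298 K and 1 atm) is meant, counted from the separated molecules, where nothing else is named. The source of the coordinates and energies is OrbMol v2, a neural network potential. For the step as drawn, the computation returns a barrier of 44.0 kcal/mol. One initial conformer stands behind the barrier. The potential stands in for ωB97M-V/def2-TZVPD.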